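The case is this step: `[Ni:1]([Br:3])([C@@H:6]([CH2:5]c1c(O)c(Br)cc(/C=C2\OC(=O)C(=C2c2ccc(O)cc2)Cl)c1)C(OC)=O)<-[P:4](C)(C)c1ccccc1>>[NiH:1]<-1(<-[CH:6](C(=O)OC)=[CH:5]1c1cc(cc(c1O)Br)/C=C1/C(c2ccc(cc2)O)=C(C(O1)=O)Cl)(<-[P:4](c1ccccc1)(C)C)[Br:3]`. At one end of the drawing, a five-membered lactone ring carries a chlorine atom and a hydroxyphenyl group. An exocyclic double bond ties that lactone, via a methine carbon, to an aromatic ring bearing a hydroxyl group and a bromine atom. This aromatic ring is bonded to C5, which holds H5 and is bonded to C6. C6 in turn carries a methyl ester and is bonded to Ni1. The ligands on Ni1 at the start include dimethylphenylphosphine and bromide. The step is the loss of a beta hydrogen from a nickel alkyl to the metal. As the drawing has it, Ni1-H5 forms, and C5-H5 breaks; C5 joins Ni1 as part of the bound alkene. The structures and energies were computed with OrbMol v2, a neural network potential. The drawing leaves it out, but at the start H5 and C5 are already held by Ni1, an agostic contact.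

The forecaster saw the drawing, the kind of step, the method and a note on the starting form, and no number. The forecaster began from the agostic contact, which it took to have prepaid much of the cost of bringing the hydrogen to the metal, leaving only a short slide from carbon to nickel with little reorganisation of the ligands. It reasoned that nickel, a small first-row metal with a strong affinity for such contacts, pointed towards a low barrier. It judged the ligand arrangement helpful as well, for the strongly donating hydride avoided competing with the phosphine and had only the weak bromide to contend with. The ester on C6 pulled two ways in its reckoning: it made that carbon a poorer donor and strengthened its bond to nickel through enolate-like stabilisation, yet it also made the emerging alkene electron-poor and a good acceptor of back-donation from the metal. The aryl group on C5 was thought to help by conjugating with the forming double bond and weakening the C5-H5 bond, although the bulky substituted ring had to turn to achieve overlap. The ortho hydroxyl and bromine seemed too remote from the metal to matter much, and the distant lactone mattered even less. Weighing these reasons together, it expected a saddle point fairly late in the hydrogen transfer, with the agostic contact already well on its way to a hydride distance.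

The calculation settles these points in turn. The complex was taken as a singlet throughout. On Ni1, C6 lies opposite P4 at the start and the former H5 opposite Br3 at the end; rearranged forms were not computed. Attention goes first to the hydrogen in transit. Before the step Ni1-H5 is 1.64 Å, at the transition state 1.44 Å, after the step 1.43 Å. For Ni1-H5 in the transition structure the guess was 1.47 Å, 0.03 Å too long. On the carbon side of the transfer, C5-H5 is 1.21 Å before the step, and Ni1-C5 is 2.09 Å before the step. The saddle-point length of C5-H5 is left out, as the method fixes it less well. The framework that carries the new alkene moves along with the hydrogen. Ni1-C6 passes from 1.92 Å before the step to 2.02 Å at the transition state. C6-C5 passes from 1.48 Å through 1.41 Å at the saddle point to 1.37 Å. The remaining ligands complete the picture. Ni1-P4 reads 2.17 Å at the saddle, against 2.23 Å before the step and 2.14 Å after the step. At the transition state Ni1-Br3 comes to 2.34 Å; it is 2.29 Å before the step and 2.38 Å after the step. At the end the two groups on the bound alkene stand on opposite sides of the double bond.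

OrbMol v2 imitates ωB97M-V/def2-TZVPD; a small network trained at that level on like steps corrected the electronic energies. Electronic energies hold no zero-point energy, while a hydrogen moves in this step. Counting starts at the starting minimum, with gas-phase electronic energy, except where stated. This step carries a 2.7 kcal/mol barrier in electronic energy. The path was followed from a single starting conformer. The guess for the barrier in electronic energy, 6.0 kcal/mol, was 3.3 kcal/mol too high. The same step requires 2.1 kcal/mol as the free energy of activation at 298 K and one atmosphere (Grimme's treatment of low modes). The thermal terms stem from the potential without the correction. The end lies at 0.2 kcal/mol in electronic energy against the start, which counts as level. The free energy of the step at 298 K comes to 0.0 kcal/mol. In one direction, forward or back, the barrier lies near the method's error. The remaining steps of the cycle were not computed.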